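A: Start from what is drawn. The reactant `C[O:6][C@H:1]1C[C@H:4]1CO` is a three-membered carbon ring. C1 carries the methoxy oxygen O6 and the hydrogen H1. C4 carries the hydroxymethyl group. One unlabelled methylene carbon joins the two.

B: And the product `C[O+:6]=[C-:1]C[CH2:4]CO` is an open chain?

A: Yes. C1-C4 breaks, so the ring is gone. C1-H1 breaks and C4-H1 forms, so the hydrogen moves across to the neighbouring carbon. C1 ends with two neighbours only, drawn with a negative formal charge beside a positive O6. The reacting atoms C1, C4 and H1 form a ring of three atoms at the transition state.

B: What would one expect from the structures alone?

A: The forecaster reasoned from the reverse direction. It thought that the return of the divalent carbon into the bond to hydrogen should have only a small hurdle. It reasoned that the overall climb to the open chain should make up the remainder of the forward barrier.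

B: And the place of the saddle point?

A: The forecaster argued that a step costing so much energy should have a late transition state, with the hydrogen expected to sit largely on C4.

B: What about sequence?

A: The forecaster reasoned that the ring bond should be the weakest link and should stretch first. It expected the hydrogen to shift only once C1 could release it. The forecaster pictured the path as two consecutive events that would share one saddle point.

B: Then walk the path. Conventions before anything else.

A: For the energies, what follows is electronic energy at B3LYP-D3(BJ)/def2-SVP in the gas phase wherever nothing else is named, with each barrier counted from the minimum at the reactant end of the path. For the bonding, bond orders are Wiberg bond orders in the IAO basis and charges are IAO charges.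

B: Where do the three atoms stand at the start of the stretch?

A: Look at the ring bond and at the distance from H1 to C4: at 1% of the stretch of the path in which the bonds change the electronic energy at B3LYP-D3(BJ)/def2-SVP in the gas phase is 26.1 kcal/mol above the minimum at the reactant end of the path, with C4-H1 at 2.21 Å (bond order 0.00), C1-H1 at 1.10 Å (0.94), C1-C4 at 1.84 Å (0.79).

B: How high is the top?

A: The calculation gives a barrier of 57.4 kcal/mol in electronic energy above the minimum at the reactant end of the path at B3LYP-D3(BJ)/def2-SVP in the gas phase. A second level on the same geometry gives a barrier of 57.1 kcal/mol in electronic energy above the minimum at the reactant end of the path at ωB97M-V/def2-TZVP//B3LYP-D3(BJ)/def2-SVP in the gas phase.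

B: So how did the estimate of the height come out?

A: On the height, the blind forecast of 62.0 kcal/mol for the barrier in electronic energy above the minimum at the reactant end of the path at B3LYP-D3(BJ)/def2-SVP in the gas phase came out 4.6 kcal/mol too high.

B: Where on the path does that top lie?

A: According to the calculation, the transition state comes at 43% of the stretch of the path in which the bonds change. On its character, the blind forecast that the transition state would be late does not hold: judged by how far the bond changes have come, the transition state is central.

B: Now I want to see the hydrogen just past the top. What do its two contacts and the ring bond look like there?

A: The calculation shows that at 50% of the stretch of the path in which the bonds change the electronic energy at B3LYP-D3(BJ)/def2-SVP in the gas phase is 56.1 kcal/mol above the minimum at the reactant end of the path, with C4-H1 at 1.26 Å (bond order 0.55), C1-H1 at 1.43 Å (0.36), C1-C4 at 1.97 Å (0.38).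

B: Which brings us to the sequence of ring bond and hydrogen.

A: The calculation places the three changes as follows: C1-C4 is half changed at 44% of the stretch of the path in which the bonds change, C1-H1 is half changed at 45% of that stretch, and C4-H1 is half changed at 46% of that stretch. On the sequence, the blind forecast that C1-C4 would change before C1-H1 along the path stays open: the calculation does not settle it.

B: And the number of events along the way?

A: On the shape of the path, the forecast that the path would run in two stages does not hold: along the path the bonds change in one stage.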